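What could be seen before any calculation? The forecaster saw the drawn structures, the list of bonds that change, the method and the medium. It saw no energy, no length and no bond order. The reaction as drawn is `C[C:7]#[N:3].O/[CH:2]=[CH:8]\[NH2:9]>>[H]/[N:9]=[CH:8]/[CH:2](O)/[C:7](C)=[N:3]\[H]`. To fix the names: partner A is `[NH2:9]/[CH:8]=[CH:2]\O`, which bears C2, H9, C8 and N9, and partner B is `C[C:7]#[N:3]`, which bears N3 and C7. Reading the structures, C7-C2 forms, N3-H9 forms and N9-H9 breaks. C2 carries the hydroxyl group and C7 carries the methyl group. The reacting atoms close a ring of six atoms at the saddle point.

How did the forecaster get from there to a barrier? The forecaster reasoned that the amino nitrogen pushes electron density toward C2 and so prepares it for attack on C7. It thought that the hydroxyl group on C2 donates the other way and would blunt that help. The forecaster judged that the methyl group on C7 would slightly deactivate the nitrile toward attack. It reasoned that the triple bond is stiff and that the linear nitrile would have to bend to receive H9. With no catalyst and no polar medium at hand, the forecaster expected a barrier to suit such a reluctant acceptor.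

And the look of the saddle point? The forecaster assumed that the bonds traded would leave the step close to thermoneutral, and it inferred that the transition state would be central. The carbon-carbon contact was expected to lie between a single bond and a van der Waals contact. H9 was expected close to midway between the two nitrogens.

What has to be known next is the geometry. At the optimised saddle point the carbon-carbon contact appears as C7-C2 at 2.11 Å at the transition state. On that distance, the forecast of 2.05 Å for C7-C2 is 0.06 Å shorter than the calculated value and counts as a hit. Where does the hydrogen sit? The same structure has N3-H9 at 1.26 Å, next to N9-H9 at 1.32 Å. The forecast of 1.35 Å for N3-H9 is 0.09 Å longer than the calculated value and counts as a hit.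

A length alone does not say how much of a bond is there, and a convention is needed: charges are IAO charges and bond orders are Wiberg bond orders in the IAO basis, at B3LYP-D3(BJ)/def2-SVP. For the carbon-carbon bond, C7-C2 has made 41% of its change in bond order at the transition state. For the hydrogen's two bonds, N3-H9 has made 54% of its change in bond order, and N9-H9 has made 53% of its change in bond order. Over all of them, the three forming and breaking bonds have made 49% of their change in bond order on average. As to the position of the saddle point, the blind forecast that the transition state would be central holds: the transition state is central.

What does each molecule pay to reach this shape? An energy needs its convention too: barriers are counted from the complex of the two partners; unless something else is named they are given in electronic energy, in the gas phase, at ωB97M-V/def2-TZVP//B3LYP-D3(BJ)/def2-SVP. The calculation assigns 42.1 kcal/mol of electronic energy to distort partner A into its transition-state shape at B3LYP-D3(BJ)/def2-SVP in the gas phase. The other molecule needs 14.6 kcal/mol of electronic energy to distort partner B into its transition-state shape at B3LYP-D3(BJ)/def2-SVP in the gas phase. Against these stands an electronic interaction energy of -34.1 kcal/mol between the two distorted partners at the transition state at B3LYP-D3(BJ)/def2-SVP in the gas phase.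

How high, finally, is the climb? The computed path has a barrier in electronic energy above the complex of the two partners at ωB97M-V/def2-TZVP//B3LYP-D3(BJ)/def2-SVP in the gas phase that comes to 37.3 kcal/mol. Set against this number, the blind forecast of 32.0 kcal/mol for the barrier in electronic energy above the complex of the two partners at ωB97M-V/def2-TZVP//B3LYP-D3(BJ)/def2-SVP in the gas phase lies 5.3 kcal/mol under the calculated value.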